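`COC(=O)CC[C:9](CCC(=O)OC)=[O+:6][O-:4]`

The bonds at issue are C9-O4 and C9-O6, in the reaction `COC(=O)CC[C:9](CCC(=O)OC)=[O+:6][O-:4]>>COC(=O)CC[C:9]1(CCC(=O)OC)[O:6][O:4]1`. The step drawn here, read from left to right, is a closure of a carbonyl oxide to a dioxirane.

The reactant is a neutral molecule whose reacting part is an open row of three atoms, C9, O6 and O4, joined in that order. C9 is doubly bonded to O6, which bears a formal positive charge. O6 is singly bonded to O4, a terminal oxygen with no other neighbour, which bears a formal negative charge. The two formal charges therefore stand on neighbouring oxygens. C9 has three neighbours and no hydrogen. Besides O6, it bears two identical arms, each made of two methylene groups in a row and ending in a methyl ester group, whose carbonyl carbon is three bonds from C9. The drawing therefore shows one substitution pattern on both sides of C9.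

One bond forms in this step: C9-O4 joins the terminal oxygen to the carbon. C9-O6 drops to a single bond. No drawn bond breaks. The product has a new three-membered ring of C9, O6 and O4, and neither oxygen bears a formal charge. C9 now has four neighbours, the two ring oxygens and the two arms.

In this class one molecule passes through the saddle point; level, geometries and harmonic frequencies: B3LYP-D3(BJ)/def2-SVP, gas phase; both barriers count from the reactant at its lowest located minimum. Vibrations keep half a quantum each even at absolute zero: the zero-point energy; its change on the way to the saddle point goes into the barrier. This step's barrier: 22.7 kcal/mol in electronic energy, 21.6 kcal/mol with zero-point energy; the correction is -1.1 kcal/mol. Four in five corrections among 32 counted steps of this class fall between -1.4 kcal/mol and -0.7 kcal/mol; the median is -0.9 kcal/mol; the step told here lies inside that range. With only the electronic barrier of a further step in hand: take off 0.9 kcal/mol, keep 0.5 kcal/mol as margin; at least four of five counted steps lay inside. Tried on this step: 22.7 kcal/mol with 0.9 kcal/mol taken off comes to 21.8 kcal/mol; the calculation gives 21.6 kcal/mol: 0.2 kcal/mol off, inside the margin.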